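What do the drawn structures show? The first reactant, `[H]/[N:2]=[CH:6]\O`, has a double bond between N2 and C6; N2 carries one hydrogen, and C6 carries a hydrogen and a hydroxyl group. The second, `C[C:3]1([CH3:4])C=[N:5]1`, is a three-membered ring in which C3 is bonded to N5 and to a ring carbon that is doubly bonded to N5. C3 also bears two methyl groups, and one of them holds C4 and H4. With labels the step is `[H]/[N:2]=[CH:6]\O.C[C:3]1([CH3:4])C=[N:5]1>>C[C:3](/C=[N:5]\[CH:6](O)[NH2:2])=[CH2:4]`.

Which bonds have to change? C6-N5 forms and N2-H4 forms. C4-H4 breaks and C3-N5 breaks, so the small ring is gone in the product `[CH2:4]=[C:3](C)/C=[N:5]\[CH:6]([NH2:2])O`. As drawn, C6-N2 drops to a single bond and C3-C4 rises to a double bond. The reacting atoms form a ring of six atoms at the saddle point.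

What would one expect for the geometry? The forecaster reasoned that N5 could bind C6 well only through its lone pair or once its ring bond had loosened. It thought that C3 would support developing positive charge and that the ring bond should be weak and stretch widely. The new bond to C6 was expected to remain long. The forecaster judged that the stretch of the breaking bond should count for more bond-order change than the closing of the forming one.

What would one expect for the height? The forecaster argued that two sigma bonds would have to break and that N5 should be a poor nucleophile. It thought that the hydroxyl group would blunt C6 and that both molecules would have to deform.

The RGD1 data set reports no path followed from this saddle point at a DFT level; it assigned the saddle point to this reaction with a trained classifier. The saddle point and the energies are the set's: electronic energies at B3LYP-D3/TZVP in the gas phase, each side as the set optimised it, each molecule on its own. Ours, at B3LYP-D3(BJ)/def2-SVP on the set's geometries, are the bond orders (Wiberg, IAO basis) and the IAO charges.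

How long are the four bonds at the saddle point? The optimised structure has 2.41 Å for C6-N5 and 1.32 Å for N2-H4 and 1.38 Å for C4-H4 and 2.16 Å for C3-N5 at the transition state. For the ring bond, the forecast of 2.10 Å for C3-N5 came out 0.06 Å too short, which counts as a hit. The forecast of 1.90 Å for C6-N5 came out 0.51 Å too short.

How far has each bond come? In shares of bond order, N2-H4 has made 48% of its change in bond order, and C4-H4 has made 56% of its change in bond order. Now the two bonds at N5. The forecast that C3-N5 would be further along than C6-N5 at the transition state holds: C3-N5 is further along than C6-N5 at the transition state; by the shares of their change, 63% for C3-N5 and 20% for C6-N5. Over all four, the four forming and breaking bonds have made 47% of their change in bond order on average, and the transition state is central.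

How high is the climb? The calculation finds a barrier above the separate reactants that comes to 30.5 kcal/mol. On that height, the blind forecast of 38.0 kcal/mol for the barrier came out 7.5 kcal/mol too high.

How do the two sides compare? The set's energies yield a -32.6 kcal/mol reaction energy. The way back faces a reverse barrier above the product that comes to 63.1 kcal/mol. A second calculation, at the more reliable ωB97M-V/def2-TZVP//B3LYP-D3(BJ)/def2-SVP and with each molecule at its lowest located minimum, gives this step a forward barrier of 40.8 kcal/mol.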